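At the reactant end of the path stand two separate molecules. One partner is `FC(F)(F)[C:9]#[N+:3][S-:1]`. Its atoms S1, N3 and C9 lie in a chain: C9 carries the trifluoromethyl group and is triply bonded to N3, and N3 carries the terminal sulfur S1. N3 has a formal positive charge and S1 a formal negative one. The other partner is `C/[N:2]=[CH:5]/CC(F)F`, in which N2 carries a methyl group and is doubly bonded to C5, and C5 carries a difluoroethyl group.

The product is drawn as `C[N:2]1[S:1][N:3]=[C:9](C(F)(F)F)[C@@H:5]1CC(F)F`, and it holds a five-membered ring. The ring runs through N2, S1, N3, C9 and C5. Two bonds form: C9-C5 and S1-N2. The drawing also shows C9-N3 as triple on one side and double on the other, and C5-N2 drops to a single bond. The methyl group stays on N2, the trifluoromethyl group stays on C9 and the difluoroethyl group stays on C5. In the drawn product C5 is a stereocentre.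

As drawn, from left to right, this step is a 1,3-dipolar cycloaddition of a nitrile sulfide to an imine. This way round is computed here as a rival to the other one; whether partners of these two kinds take it in an experiment is not said here.

Two definitions come ahead of any number. Barriers are counted from the complex of the two partners; unless something else is named they are given in electronic energy, in the gas phase, at B3LYP-D3(BJ)/def2-SVP. The bond orders are of Wiberg's kind, in the IAO basis and the charges are IAO charges. Along the path the bonds change in one stage.

With a ring to close through C5 and S1, where on this path does the transition state lie? The transition state comes at 37% of the stretch of the path in which the bonds change.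

How far have the bond changes come at that point? Judged by how far the bond changes have come at the transition state, 30% on average (under 40% early, over 60% late), the transition state is early; the per cent of the stretch says where it lies on the way, which is another measure.

How high does the transition state stand? The climb comes out as a 15.6 kcal/mol barrier in electronic energy above the complex of the two partners at B3LYP-D3(BJ)/def2-SVP in the gas phase. Beside it stands a 17.2 kcal/mol barrier in electronic energy above the complex of the two partners at ωB97M-V/def2-TZVP//B3LYP-D3(BJ)/def2-SVP in the gas phase.

What do C9-C5 and S1-N2 look like once the path has passed the transition state? At 50% of the stretch of the path in which the bonds change the electronic energy at B3LYP-D3(BJ)/def2-SVP in the gas phase is 13.5 kcal/mol above the complex of the two partners, with C9-C5 at 1.98 Å (bond order 0.53), S1-N2 at 2.51 Å (0.43).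

C5 and S1 remain the atoms to look at. What do their new contacts, C9-C5 and S1-N2, show further along? At 98% of that stretch the energy is -18.7 kcal/mol, with C9-C5 at 1.57 Å (bond order 0.94), S1-N2 at 1.98 Å (0.85).

At 98% of that stretch the path is not yet at its end: the energy there lies 10.1 kcal/mol above the minimum at the product end of the path. The calculation gives a reaction energy in electronic energy between the minima at the two ends of the path at B3LYP-D3(BJ)/def2-SVP in the gas phase that comes to -28.8 kcal/mol. This step's reaction energy is better taken from ωB97M-V/def2-TZVP, which on the same geometries gives -42.0 kcal/mol.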